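The same two molecules, `C[N-:3][N+:8]#[C:5]C(F)(F)F` and `CC(=O)O[CH:7]=[CH2:2]`, can join in two ways, and what differs is which end meets which. One molecule has a chain of three atoms: N3 carries a methyl group and a formal negative charge, N8 in the middle carries a formal positive charge, and C5 carries the trifluoromethyl group. The other has a double bond between C7, which carries the ester oxygen, and C2, a bare methylene end. The chain has two ends and the double bond has two ends, so there are two ways to pair them.

On the substituted carbon at nitrogen path, C5-C2 forms and N3-C7 forms: the carbon with the ester oxygen ends up bonded to the methylated nitrogen. That pairing is `C[N-:3][N+:8]#[C:5]C(F)(F)F.CC(=O)O[CH:7]=[CH2:2]>>CC(=O)O[C@@H:7]1[N:3](C)[N:8]=[C:5](C(F)(F)F)[CH2:2]1`. On the substituted carbon at carbon path the pairing is crossed: C5-C7 forms and N3-C2 forms, and the carbon with the ester oxygen ends up bonded to the carbon with the trifluoromethyl group, as in `C[N-:3][N+:8]#[C:5]C(F)(F)F.CC(=O)O[CH:7]=[CH2:2]>>CC(=O)O[C@@H:7]1[C:5](C(F)(F)F)=[N:8][N:3](C)[CH2:2]1`. Either way a five-membered ring closes, C2-C7 drops to a single bond and C5-N8 drops from a triple to a double bond. The two products are isomers that differ in where the ester-bearing carbon stands in the ring.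

Progress along each path is followed here through bond orders, and the bond orders are of Wiberg's kind, in the IAO basis, at B3LYP-D3(BJ)/def2-SVP. Which pairing comes with the smaller barrier? How much energy does each pairing release? How evenly do the two new bonds of a path come on?

Follow the substituted carbon at nitrogen path to its transition state, where the reacting atoms form a ring of five atoms. Here C5-C2 has made 24% of its change in bond order at the transition state of the substituted carbon at nitrogen path, and N3-C7 has made 16% of its change in bond order. On average the two forming bonds stand at 20% of their change in bond order.

The substituted carbon at carbon path also passes through a ring of five reacting atoms, with the other pairing of ends. On this path, C5-C7 has made 25% of its change in bond order at the transition state of the substituted carbon at carbon path, and N3-C2 has made 22% of its change in bond order. On average the two forming bonds stand at 24% of their change in bond order.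

Now the barriers. The level is ωB97M-V/def2-TZVP//B3LYP-D3(BJ)/def2-SVP in the gas phase and the energies are given in electronic energy, unless something else is named; a barrier is counted from the separated molecules. Setting one path beside the other, from the substituted carbon at carbon path to the substituted carbon at nitrogen path the barrier in electronic energy above the separated molecules at ωB97M-V/def2-TZVP//B3LYP-D3(BJ)/def2-SVP in the gas phase goes down by 3.1 kcal/mol, from 8.2 kcal/mol to 5.1 kcal/mol. The substituted carbon at nitrogen path is favoured over the substituted carbon at carbon path, of the paths computed.

What sets the two transition states apart? Start with their place on the path: the transition state is early in both paths. And how far have the new bonds come overall? The mean share of their change in bond order that the two forming bonds have made at the transition state of the substituted carbon at carbon path, 24%, and that at the transition state of the substituted carbon at nitrogen path, 20%, are about the same. Within each path, how evenly do the two new bonds move? The synchronicity at the transition state of the substituted carbon at nitrogen path, 0.78, is smaller than that at the transition state of the substituted carbon at carbon path, 0.95.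

Then come the two ring products. The reaction energy in electronic energy between the separate, relaxed molecules of the two sides at ωB97M-V/def2-TZVP//B3LYP-D3(BJ)/def2-SVP in the gas phase on the substituted carbon at nitrogen path, -79.0 kcal/mol, is lower than that on the substituted carbon at carbon path, -71.3 kcal/mol.

Last, a second look at the two barriers. The barrier in electronic energy above the separated molecules at B3LYP-D3(BJ)/def2-SVP in the gas phase on the substituted carbon at carbon path, 2.8 kcal/mol, is higher than that on the substituted carbon at nitrogen path, -0.2 kcal/mol.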